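`C[C-:2](C)[N+:7]([C:4](=O)O)=[CH2:9]`

Start with what you can read off the drawing: C2 carries two methyl groups and a formal negative charge, and its neighbour N7 carries a formal positive charge, a double bond to the methylene end C9, and a carboxylic acid group through that group's carbon, C4. Here is the step as drawn: `C[C-:2](C)[N+:7]([C:4](=O)O)=[CH2:9]>>C[C:2](C)([C:4](=O)O)[N:7]=[CH2:9]`. A carbon-carbon bond forms and a carbon-nitrogen bond breaks: this pattern the step shares with the other members of its class, steps that start from one molecule, all from a public data set, all recomputed alike. The class takes in which changing bonds share an atom and leaves out all else in a structure; in size the members go up to 10 non-hydrogen atoms.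

What do you have on the left? One molecule, neutral overall, with two opposite formal charges on the adjacent atoms C2 and N7. C9 bears two hydrogens and no further group. C4 bears a double-bonded oxygen and a hydroxyl group besides its bond to N7. Which group changes its place? The carboxylic acid group does: C4 starts on N7 and ends on C2. C2-C4 is the new bond, and C4-N7 breaks. What does the saddle point look like? There C2, C4 and N7 form a ring of three atoms, and C9 lies outside it. And the product? It is an imine with no formal charges: C2 now bears the two methyl groups, C4 and N7, and N7 bears just C2 and C9.

On geometries from B3LYP-D3(BJ)/def2-SVP throughout: electronic energies in the gas phase, with barriers from the minimum at the reactant end of the path. This step's barrier is 20.8 kcal/mol at B3LYP/def2-SVP and 21.3 kcal/mol at B3LYP-D3(BJ)/def2-SVP: it moves by +0.5 kcal/mol. Among the 155 steps of its class computed alike the median move is +0.3 kcal/mol; between -0.3 kcal/mol and +0.8 kcal/mol lie eight of ten: this step lies inside that span. The class's median move is small, +0.3 kcal/mol, so it is the allowance that counts; the barrier at B3LYP-D3(BJ)/def2-SVP of a next step computed alike is estimated by its barrier at B3LYP/def2-SVP with the class's median added, give or take 0.6 kcal/mol: of the steps counted, eight of ten or more bear that out. If nothing is added, this step's barrier at B3LYP/def2-SVP is 0.5 kcal/mol off the one at B3LYP-D3(BJ)/def2-SVP; the class's median added gives a sum of 21.1 kcal/mol, 0.2 kcal/mol away: within the allowance. The 155 steps counted include this step.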